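Bonds to make and break in `CO[C:2](=[CH2:9])[N-:1][N+:5]#[C:3]c1ccc(Cl)cc1>>CO[C:2]1=[N:1][N:5]=[C:3](c2ccc(Cl)cc2)[CH2:9]1`: C3-C9 forms, and nothing breaks as drawn. As drawn, from left to right, this step is a 1,5-electrocyclisation of an N-vinyl nitrile imine.

Reading the reactant along its chain, for later me. C9 is the methylene end, double-bonded to C2. C2 carries the methoxy group and is joined to N1, which bears the formal negative charge. N1 is joined to N5, which bears the formal positive charge, and N5 is triple-bonded to C3. C3 carries the chlorophenyl group. So the chain runs C9, C2, N1, N5, C3, and its two end carbons are the atoms that have to meet.

The product has no formal charges left and holds a five-membered ring. Going around it, the atoms are C2, N1, N5, C3 and C9. The drawn bonds shift as well: N1-C2 rises to a double bond, C2-C9 drops to a single bond, and C3-N5 is drawn triple on the left and double on the right. N1-N5 is drawn single on both sides. The methoxy group stays on C2 and the chlorophenyl group stays on C3.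

Convention for the energies: unless the sentence names something else, read every energy as electronic energy at B3LYP-D3(BJ)/def2-SVP in the gas phase and every barrier as measured from the minimum at the reactant end of the path. For bonds, the charges are IAO charges and the bond orders are of Wiberg's kind, in the IAO basis.

Now the path itself. Along the path the bonds change in one stage. The bond to watch is C3-C9. 25% into the stretch of the path in which the bonds change, the electronic energy at B3LYP-D3(BJ)/def2-SVP in the gas phase stands at 13.0 kcal/mol above the minimum at the reactant end of the path; C3-C9 is 2.54 Å long (bond order 0.25).

Where does the transition state lie? 29% of the stretch of the path in which the bonds change lies before the transition state. Judged by how far the bond change has come at the transition state, 24% (under 40% early, over 60% late), the transition state is early; the per cent of the stretch says where it lies on the way, which is another measure.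

How high does the path go there? The calculation puts the climb at a 13.1 kcal/mol barrier at B3LYP-D3(BJ)/def2-SVP in the gas phase, in electronic energy, above the minimum at the reactant end of the path. Beside it stands a 10.4 kcal/mol barrier at ωB97M-V/def2-TZVP//B3LYP-D3(BJ)/def2-SVP in the gas phase, in electronic energy, above the minimum at the reactant end of the path.

Where along the stretch does the change in C3-C9 reach its midpoint? C3-C9 reaches half of its change at 49% of the stretch of the path in which the bonds change.

Now look at C3-C9 again, the bond that closes the ring. 99% into the stretch of the path in which the bonds change, the electronic energy at B3LYP-D3(BJ)/def2-SVP in the gas phase stands at 28.5 kcal/mol below the minimum at the reactant end of the path; C3-C9 is 1.66 Å long (bond order 0.96).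

At 99% of that stretch the path is not yet at its end: the energy there lies 17.8 kcal/mol above the minimum at the product end of the path. For the step as drawn, the calculation gives a reaction energy of -46.3 kcal/mol at B3LYP-D3(BJ)/def2-SVP in the gas phase, in electronic energy, between the minima at the two ends of the path. B3LYP-D3(BJ)/def2-SVP puts this step's reaction energy too high: on the same geometries ωB97M-V/def2-TZVP gives -57.5 kcal/mol.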